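Here is the board, and you see just what the forecaster saw: `C1COC([CH2:5][OH:7])O1.C1C[C:6](=[O:9])C1>>C1COC([CH:5]=[O:7])O1.C1C[CH:6]([OH:9])C1`.

The forecaster pictured the alcohol handing both of its reactive hydrogens to the ketone in one cyclic motion. H7 should go from O7 to O9 as a proton and H5 should go from C5 to C6 as a hydride. As drawn, from left to right, this step is an uncatalysed transfer of two hydrogens from an alcohol to a carbonyl group. Partner A is `[OH:7][CH2:5]C1OCCO1`, which bears H7, H5, C5 and O7, and partner B is `[O:9]=[C:6]1CCC1`, which bears C6 and O9.

Now read the drawing with me. Partner A holds a five-membered ring with two oxygens in it. Partner B holds a four-membered ring. C5 carries the hydroxyl group and is attached to the ring of partner A. C6 is the carbonyl carbon in the ring of partner B. Which bonds have to change? Two bonds form, H5-C6 and H7-O9, and two break, H5-C5 and O7-H7. C5-O7 rises to a double bond and C6-O9 drops to a single bond.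

So how hard should this be? The forecaster reasoned that no metal or acid would be there to polarise the carbonyl. It argued that the proton would have to cross between two neutral oxygens. The transition state should carry charge separation and two partly broken bonds at once. It judged that the ring beside C5 would do little to stabilise positive character at C5, and that this would bring the barrier no relief.

What about the shape of the transition state? The forecaster reasoned that the cost of oxidising the alcohol and the gain from reducing the ketone would roughly cancel. This balance should give a central transition state. The forecaster expected H7 to sit nearly midway between the two oxygens. It reasoned that H7 would lean toward O9 since O9 should become more basic as the hydride arrives. H5-C5 was expected to stretch, with a comparable distance forming to C6.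

Now open the calculation. Energies are given in electronic energy at ωB97M-V/def2-TZVP//B3LYP-D3(BJ)/def2-SVP in the gas phase and a barrier is counted from the separated molecules, unless something else is named. How high is the barrier? The barrier in electronic energy above the separated molecules in the gas phase, always with the saddle point and the minima on both sides as optimised at B3LYP-D3(BJ)/def2-SVP, comes to 24.6 kcal/mol at B3LYP-D3(BJ)/def2-SVP, 32.8 kcal/mol at M06-2X/6-311+G(d,p), 26.4 kcal/mol at PBE0-D3(BJ)/def2-TZVP, 28.4 kcal/mol at ωB97X-D/def2-SVP and 33.2 kcal/mol at ωB97M-V/def2-TZVP. The blind forecast of 43.0 kcal/mol for the barrier in electronic energy above the separated molecules at ωB97M-V/def2-TZVP//B3LYP-D3(BJ)/def2-SVP in the gas phase turned out 9.8 kcal/mol too high.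

Where do the moving hydrogens stand? Take the oxygen side. You begin from an O7-H7 distance of 0.97 Å at the reactant end of the path and arrive at an O7-H7 distance of 1.24 Å at the transition state. On the accepting oxygen you find an H7-O9 distance of 1.15 Å. The forecast of 1.15 Å for H7-O9 turned out exactly right, which counts as a hit.

Now the carbon side, where you begin from an H5-C5 distance of 1.11 Å at the reactant end of the path and arrive at an H5-C5 distance of 1.32 Å at the transition state. The forecast of 1.35 Å for H5-C5 turned out 0.03 Å too long, which counts as a hit. Across the gap to C6 you find an H5-C6 distance of 1.34 Å, on the way to an H5-C6 distance of 1.10 Å at the product end of the path.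

Next, the bond orders. The bond orders are of Wiberg's kind, in the IAO basis and the charges are IAO charges, at B3LYP-D3(BJ)/def2-SVP. Take the forming bonds: the bond order of H5-C6 at the transition state, 0.45, and that of H7-O9, 0.48, are about the same. Take the breaking bonds: the bond order of H5-C5 at the transition state, 0.47, is larger than that of O7-H7, 0.39. The two carbon-oxygen bonds show C5-O7 with a bond order of 1.34 at the transition state and C6-O9 with a bond order of 1.30. At the transition state, H5-C5 and H5-C6 are about equally far along, and H7-O9 and O7-H7 are about equally far along at the transition state.

Where does that leave the transition state as a whole? On average the four forming and breaking bonds stand at 52% of their change in bond order at the transition state. The blind forecast that the transition state would be central holds: the transition state is central.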